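`C[C:1](C)=[O+:5][O-:4].Brc1ccc(C[OH:6])cc1`

Two methyl groups sit on C1, the carbon of the carbonyl oxide `C[C:1](C)=[O+:5][O-:4]`, and these two groups and O5 are the three neighbours of that carbon. C1 is drawn with a double bond to O5, which carries the formal positive charge, and O5 is joined in turn to the terminal atom O4, which carries the formal negative charge. The partner `Brc1ccc(C[OH:6])cc1` has its reacting atoms in one group: O6 bears H6 on one side and a methylene group on the other. That methylene group stands on a benzene ring, and a bromine atom sits para to it on the same ring. The methylene carbon is thus the one atom next to O6 on the carbon side, and the ring and the bromine atom lie beyond it. The reaction as drawn is `C[C:1](C)=[O+:5][O-:4].Brc1ccc(C[OH:6])cc1>>C[C:1](C)([O:5][OH:4])[O:6]Cc1ccc(Br)cc1`.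

As drawn, from left to right, this step is a gas-phase addition of the O-H bond of a single water or alcohol molecule across a carbonyl oxide.

The step has five reacting atoms: C1, O4, O5, O6 and H6. Between the two ends of the step, the C1-O6 bond forms, and this joins the carbon of the carbonyl oxide to the oxygen of the alcohol. The O6-H6 bond breaks. The O4-H6 bond forms, placing on the terminal oxygen the hydrogen that the alcohol oxygen gives up. The C1-O5 bond drops to a single bond, and the formal charges on O5 and O4 are gone in the product `C[C:1](C)([O:5][OH:4])[O:6]Cc1ccc(Br)cc1`. Two molecules thus become one, and no atom is lost. In that product C1 has four neighbours, all joined by single bonds: the two methyl groups, O5 and O6. O5 remains joined to O4, and O4, which had one neighbour in the carbonyl oxide, now has two, with the former H6 as the new one. O6 keeps two neighbours, but C1 has taken the place of H6 beside the methylene group. The two methyl groups, the methylene group, the benzene ring and the bromine atom keep their connections from one end of the step to the other.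

How far a bond has come means the share that it has made of its change in Wiberg bond order between the path's two ends; energies are electronic, at B3LYP-D3(BJ)/def2-SVP, in the gas phase, counted from the complex of the two partners. The step has a barrier of 9.0 kcal/mol and a reaction energy of -27.0 kcal/mol. At the saddle point C1-O6 measures 2.01 Å (bond order 0.33), O4-H6 measures 1.43 Å (bond order 0.30) and O6-H6 measures 1.09 Å (bond order 0.58). On the mean the three forming and breaking bonds have come 28% of their way at the saddle point; the 79 steps of its class computed alike show a median of 27%, eight of ten between 20% and 32%: this step lies inside that span. These steps split at their median reaction energy, -31.0 kcal/mol: the more downhill half has its saddle points at a median of 23%, the other half at 29%: in this class the bonds have come less far at the saddle points of the more downhill steps; this step is of the less downhill half. Beside two other classes computed alike, from the most downhill on, each with its median reaction energy and the median of how far the bonds have come at its saddle points: a retro-Diels-Alder loss of dinitrogen from the bicyclic adduct of an azine and an alkene, 376 steps: -35.3 kcal/mol, 39%; this step's class, 79 steps: -31.0 kcal/mol, 27%; a retro-Diels-Alder loss of an alkyne from a 7-oxanorbornadiene to a furan, 224 steps: +11.2 kcal/mol, 60%. On a next step of this step's class allow for 7 points to either side of the class's median: eight of ten or more of its steps lie within that; less far the more downhill that next step is.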